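Look at the starting ether as drawn, `Clc1cccc([C@H:3]([O:1][CH:4]=[CH2:9])[CH:8]=[CH2:2])c1`. C3 is the busy carbon: it carries a chlorophenyl group, a hydrogen, O1 and a vinyl group made of C8 and C2. O1 links C3 to a second vinyl group, made of C4 and C9. C9 and C2 are both methylene ends, and C4 and C8 each carry a hydrogen. The aryl ring is the only substituent on the reacting atoms.

Bringing the two methylene ends together gives a ring of six atoms at the transition state: C9, C2, C8, C3, O1 and C4. C9-C2 forms and O1-C3 breaks. C4-O1 rises to a double bond, the aldehyde of the product. C3-C8 rises to a double bond, the new alkene that carries the aryl group. C9-C4 drops to a single bond, and C8-C2 drops to a single bond. For the Z-alkene the change is written `Clc1cccc([C@H:3]([O:1][CH:4]=[CH2:9])[CH:8]=[CH2:2])c1>>Clc1cccc(/[CH:3]=[CH:8]\[CH2:2][CH2:9][CH:4]=[O:1])c1`, and for the E-alkene `Clc1cccc([C@H:3]([O:1][CH:4]=[CH2:9])[CH:8]=[CH2:2])c1>>Clc1cccc(/[CH:3]=[CH:8]/[CH2:2][CH2:9][CH:4]=[O:1])c1`.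

All four paths make and break the same bonds. They differ by name. The ring of six atoms can pass as a boat or as a chair, and the product can be the Z-alkene `O=CCC/C=C\c1cccc(Cl)c1` or the E-alkene `O=CCC/C=C/c1cccc(Cl)c1`. That makes a boat Z-alkene path, a chair Z-alkene path, a boat E-alkene path and a chair E-alkene path.

From the structures the forecaster reasoned that the aryl group on C3 would separate the paths by where it would sit. A pseudo-equatorial aryl group in a chair should deliver the E-alkene at almost no extra price. A pseudo-axial aryl group in a chair should deliver the Z-alkene and should run into C2 and C4. Both boats should pay a price of their own from eclipsed three-atom fragments. The forecaster expected that an outward aryl group would leave the boat E-alkene path below the boat Z-alkene path. Its expected order of rising barriers would be the chair E-alkene, then the chair Z-alkene, then the boat E-alkene, then the boat Z-alkene path.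

For the energies, unless something else is named, an energy here is an electronic energy at ωB97M-V/def2-TZVP on geometries from B3LYP-D3(BJ)/def2-SVP in the gas phase, and a barrier is counted from the reactant at its lowest located minimum. On the four barriers, the blind forecast that the barriers would rise in the order the chair E-alkene path, the chair Z-alkene path, the boat E-alkene path and the boat Z-alkene path holds: in rising order of the barrier in electronic energy above the reactant at its lowest located minimum at ωB97M-V/def2-TZVP//B3LYP-D3(BJ)/def2-SVP in the gas phase: the chair E-alkene path, 30.6 kcal/mol; the chair Z-alkene path, 32.0 kcal/mol; the boat E-alkene path, 35.6 kcal/mol; the boat Z-alkene path, 36.8 kcal/mol.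

Between the two chairs, the barrier in electronic energy above the reactant at its lowest located minimum at ωB97M-V/def2-TZVP//B3LYP-D3(BJ)/def2-SVP in the gas phase of the chair Z-alkene path lies 1.4 kcal/mol above that of the chair E-alkene path. The chair E-alkene path is favoured over the chair Z-alkene path, of the paths computed. Across the two E-alkene paths, the barrier in electronic energy above the reactant at its lowest located minimum at ωB97M-V/def2-TZVP//B3LYP-D3(BJ)/def2-SVP in the gas phase of the boat E-alkene path lies 5.0 kcal/mol above that of the chair E-alkene path. For one further pair of paths, the barrier in electronic energy above the reactant at its lowest located minimum at ωB97M-V/def2-TZVP//B3LYP-D3(BJ)/def2-SVP in the gas phase of the boat Z-alkene path lies 6.2 kcal/mol above that of the chair E-alkene path.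

Now the transition states themselves. The bond orders are of Wiberg's kind, in the IAO basis and the charges are IAO charges, at B3LYP-D3(BJ)/def2-SVP. The transition state is central in all four paths.

Take the Z-alkene paths. C9-C2 has made 25% of its change in bond order at the transition state of the boat Z-alkene path, and O1-C3 has made 61% of its change in bond order. C9-C2 has made 28% of its change in bond order at the transition state of the chair Z-alkene path, and O1-C3 has made 56% of its change in bond order. O1-C3 is further along than C9-C2 at the transition state of the boat Z-alkene path, and at the transition state of the chair Z-alkene path, C9-C2 is less advanced than O1-C3.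

Now the E-alkene paths. C9-C2 has made 21% of its change in bond order at the transition state of the boat E-alkene path, and O1-C3 has made 62% of its change in bond order. C9-C2 has made 25% of its change in bond order at the transition state of the chair E-alkene path, and O1-C3 has made 56% of its change in bond order. O1-C3 is further along than C9-C2 at the transition state of the boat E-alkene path, and at the transition state of the chair E-alkene path, C9-C2 is less advanced than O1-C3.

The charges on the two ends of the breaking bond come next. The boat Z-alkene path shows a charge of -0.44 e on O1 at the transition state of the boat Z-alkene path and a charge of 0.01 e on C3. The chair Z-alkene path carries a charge of -0.43 e on O1 at the transition state of the chair Z-alkene path and a charge of 0.01 e on C3. The boat E-alkene path has a charge of -0.45 e on O1 at the transition state of the boat E-alkene path and a charge of 0.01 e on C3. The chair E-alkene path has a charge of -0.43 e on O1 at the transition state of the chair E-alkene path and a charge of 0.02 e on C3.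

Now the products. In rising order of the reaction energy in electronic energy between the separate, relaxed molecules of the two sides at ωB97M-V/def2-TZVP//B3LYP-D3(BJ)/def2-SVP in the gas phase: the boat E-alkene path, -19.5 kcal/mol, and the chair E-alkene path, -19.5 kcal/mol, about the same; the boat Z-alkene path, -17.9 kcal/mol, and the chair Z-alkene path, -17.9 kcal/mol, about the same.

Does the reaction energy go along with the barrier here?

Among the four paths, in three of the four pairs that differ in both, the lower barrier in electronic energy above the reactant at its lowest located minimum at ωB97M-V/def2-TZVP//B3LYP-D3(BJ)/def2-SVP in the gas phase goes with the lower reaction energy between the separate, relaxed molecules of the two sides, in the other one with the higher; in two further pairs the barrier differs though the reaction energy does not.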